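Look first at what sits around the reacting atoms. In `CC(=O)[C:5]#[N+:8][O-:4]` the carbon C5 carries an acetyl group on one side and the nitrogen N8 on the other, and N8 carries the oxygen O4 with its formal negative charge. In `C1[CH:9]=[CH:7]1` the carbons C9 and C7 share a double bond inside a ring of three carbons, each with one hydrogen. What has to happen? C5-C9 forms and O4-C7 forms, which gives `CC(=O)[C:5]1=[N:8][O:4][C@@H:7]2C[C@H:9]12`. At the saddle point the reacting atoms make a ring of five.

How high should the climb be? The forecaster reasoned that the small ring's double bond would give up angle tension on becoming saturated, so that the release of energy should exceed that of an ordinary alkene. It reasoned that the acetyl group would pull electron density from the dipole and make it react readily with this alkene. The forecaster thought that bending the dipole at nitrogen would carry the main cost. A low barrier and a very large release of energy were expected.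

Before any number you need a convention: barriers are counted from the separated molecules; unless something else is named they are given in electronic energy, in the gas phase, at ωB97M-V/def2-TZVP//B3LYP-D3(BJ)/def2-SVP. For this saddle point the calculation finds a barrier of 6.9 kcal/mol in electronic energy above the separated molecules at ωB97M-V/def2-TZVP//B3LYP-D3(BJ)/def2-SVP in the gas phase. The blind forecast of 6.0 kcal/mol for the barrier in electronic energy above the separated molecules at ωB97M-V/def2-TZVP//B3LYP-D3(BJ)/def2-SVP in the gas phase lies 0.9 kcal/mol under the calculated value and counts as a hit. On the energy of the whole step, the blind forecast of -68.0 kcal/mol for the reaction energy in electronic energy between the separate, relaxed molecules of the two sides at ωB97M-V/def2-TZVP//B3LYP-D3(BJ)/def2-SVP in the gas phase lies 11.6 kcal/mol over the calculated value.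

Now change the kind of energy. With vibrations at rest included you get a barrier of 7.7 kcal/mol in electronic energy with zero-point energy above the separated molecules at ωB97M-V/def2-TZVP//B3LYP-D3(BJ)/def2-SVP in the gas phase. Next comes a barrier of 7.2 kcal/mol in enthalpy above the separated molecules at ωB97M-V/def2-TZVP//B3LYP-D3(BJ)/def2-SVP in the gas phase. And the free energy? That is a barrier of 19.2 kcal/mol in free energy (harmonic, 1 atm) above the separated molecules at ωB97M-V/def2-TZVP//B3LYP-D3(BJ)/def2-SVP in the gas phase. Treating the soft vibrations separately yields a barrier of 19.4 kcal/mol in free energy (low modes after Grimme, 1 atm) above the separated molecules at ωB97M-V/def2-TZVP//B3LYP-D3(BJ)/def2-SVP in the gas phase. The standard state for dissolved species fixes every species at one mole per litre in place of one atmosphere of ideal gas. In that state the same saddle point stands at a barrier of 17.5 kcal/mol in free energy (low modes after Grimme, 1 M) above the separated molecules at ωB97M-V/def2-TZVP//B3LYP-D3(BJ)/def2-SVP in the gas phase.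

What do other levels make of the same geometries? Side by side, the barrier in electronic energy above the separated molecules in the gas phase, always with the saddle point and the minima on both sides as optimised at B3LYP-D3(BJ)/def2-SVP, comes to 2.8 kcal/mol at B3LYP-D3(BJ)/def2-SVP, 1.8 kcal/mol at B3LYP-D3(BJ)/6-31G(d), 3.1 kcal/mol at PBE0-D3(BJ)/def2-SVP, 6.4 kcal/mol at ωB97X-D/def2-SVP and 6.9 kcal/mol at ωB97M-V/def2-TZVP. Against the geometry's own level, going from B3LYP-D3(BJ)/def2-SVP to PBE0-D3(BJ)/def2-SVP//B3LYP-D3(BJ)/def2-SVP, in electronic energy in the gas phase, moves the barrier, counted from the separated molecules, by 0.3 kcal/mol, which counts as about the same. Likewise, going from B3LYP-D3(BJ)/def2-SVP to ωB97X-D/def2-SVP//B3LYP-D3(BJ)/def2-SVP, in electronic energy in the gas phase, raises the barrier, counted from the separated molecules, by 3.6 kcal/mol. Finally the media: going from the gas phase to the SMD (solvation model based on density) continuum model of toluene at B3LYP-D3(BJ)/def2-SVP, in electronic energy, raises the barrier, counted from the separated molecules, by 1.6 kcal/mol, and going from the gas phase to the SMD (solvation model based on density) continuum model of acetonitrile at B3LYP-D3(BJ)/def2-SVP, in electronic energy, raises the barrier, counted from the separated molecules, by 1.5 kcal/mol.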